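Student: The step I have is `C[SiH:5](C)[O:6]/[CH:7]=[CH:8]\[CH:3]=[N:9]\c1ccccc1F>>C[SiH:5](C)[N:9](c1ccccc1F)/[CH:3]=[CH:8]\[CH:7]=[O:6]`, and I want to know how high its barrier is. Is there one number for it?

Tutor: Begin with the bonds. N9-Si5 forms and O6-Si5 breaks, so Si5, carrying its two methyl groups and its hydrogen, leaves O6 and arrives on N9. The atoms between them rearrange as well. C3-C8 rises to a double bond and C7-O6 rises to a double bond. N9-C3 drops to a single bond and C8-C7 drops to a single bond. The fluorinated aryl ring stays on N9 on both sides of the arrow, and the chain O6, C7, C8, C3, N9 stays connected throughout. The step drawn here, read from left to right, is a 1,5-shift of a silyl group from oxygen to nitrogen.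

Now put your question in pieces of its own. How high is the saddle point between these two minima? How far does that height move when the same structures are evaluated by other methods? What does a continuum around the molecule do to it? And where does the step end in energy?

One saddle point can carry several correct numbers, and each of them needs its terms stated. For the answer that follows, barriers are counted from the reactant at its lowest located minimum; unless something else is named they are given in electronic energy, in the gas phase, at ωB97M-V/def2-TZVP//B3LYP-D3(BJ)/def2-SVP. The step faces a 6.5 kcal/mol barrier in electronic energy above the reactant at its lowest located minimum at ωB97M-V/def2-TZVP//B3LYP-D3(BJ)/def2-SVP in the gas phase.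

Now hold the structures fixed and change the method used for their energies. The barrier in electronic energy above the reactant at its lowest located minimum in the gas phase, always with the saddle point and the minima on both sides as optimised at B3LYP-D3(BJ)/def2-SVP, comes to 6.9 kcal/mol at B3LYP-D3(BJ)/def2-SVP, 8.3 kcal/mol at B3LYP/6-31G(d), 8.1 kcal/mol at B3LYP-D3(BJ)/def2-TZVP, 8.5 kcal/mol at M06-2X/def2-TZVP and 6.5 kcal/mol at ωB97M-V/def2-TZVP. Each alternative can also be read as a shift from the level at which the structures were optimised. Set against B3LYP-D3(BJ)/def2-SVP, B3LYP/6-31G(d)//B3LYP-D3(BJ)/def2-SVP raises the barrier, counted from the reactant at its lowest located minimum, by 1.3 kcal/mol, both in electronic energy in the gas phase. Next, set against B3LYP-D3(BJ)/def2-SVP, B3LYP-D3(BJ)/def2-TZVP//B3LYP-D3(BJ)/def2-SVP raises the barrier, counted from the reactant at its lowest located minimum, by 1.1 kcal/mol, both in electronic energy in the gas phase. Then, set against B3LYP-D3(BJ)/def2-SVP, M06-2X/def2-TZVP//B3LYP-D3(BJ)/def2-SVP raises the barrier, counted from the reactant at its lowest located minimum, by 1.5 kcal/mol, both in electronic energy in the gas phase.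

The saddle point itself stays one and the same structure through all of these comparisons. Your question has one more layer, the surroundings. Three continuum models come in here, each compared with the isolated molecule. Going from the gas phase to a conductor-like polarizable continuum model of acetonitrile at B3LYP-D3(BJ)/def2-SVP, in electronic energy, lowers the barrier, counted from the reactant at its lowest located minimum, by 1.1 kcal/mol. For the second model, going from the gas phase to a conductor-like polarizable continuum model of toluene at B3LYP-D3(BJ)/def2-SVP, in electronic energy, moves the barrier, counted from the reactant at its lowest located minimum, by 0.6 kcal/mol, which counts as about the same. And for the third, going from the gas phase to the SMD (solvation model based on density) continuum model of toluene at B3LYP-D3(BJ)/def2-SVP, in electronic energy, moves the barrier, counted from the reactant at its lowest located minimum, by 0.4 kcal/mol, which counts as about the same.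

Last, where does the step lead, once Si5 sits on N9? The path shows a reaction energy of 2.1 kcal/mol in electronic energy between the minima at the two ends of the path at B3LYP-D3(BJ)/def2-SVP in the gas phase. The step has a reaction energy of 2.6 kcal/mol in electronic energy between the minima at the two ends of the path at ωB97M-V/def2-TZVP//B3LYP-D3(BJ)/def2-SVP in the gas phase.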